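What is each molecule in this step, and which bonds change between which atoms?

Let us begin with the groups at the reacting atoms, as the reaction is drawn: `CS[C:7](=[S:2])[O:5][C@@H:1](C(C)(C)C)[CH3:3]>>CS[C:7]([SH:2])=[O:5].CC(C)(C)[CH:1]=[CH2:3]`. As drawn, from left to right, this step is a Chugaev elimination. On the left stands one molecule, `CS[C:7](=[S:2])[O:5][C@H:1]([CH3:3])C(C)(C)C`. C1 carries a tert-butyl group, one hydrogen, the methyl carbon C3 and the oxygen O5. O5 links C1 to C7, and C7 carries a methylthio group and a double bond to S2. H3 is one of the three hydrogens on C3. On the right stand two molecules. One is `CS[C:7](=[O:5])[SH:2]`, in which C7 bears a methylthio group, a double bond to O5 and a single bond to S2, and S2 carries the former H3. The other is `[CH2:3]=[CH:1]C(C)(C)C`, an alkene with the tert-butyl group on C1 and C3 as a methylene end. On the product side H3-S2 is a new bond: H3 passes from C3 to S2. H3-C3 breaks, and C1-O5 breaks. C3-C1 rises to a double bond, O5-C7 rises to a double bond, and C7-S2 drops to a single bond. At the transition state the reacting atoms form a ring of six atoms.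

Both levels are run on one set of geometries, from B3LYP-D3(BJ)/def2-SVP; all energies are electronic energies in the gas phase; each reaction energy is taken between the separate, relaxed molecules of the two sides. This step's reaction energy is 14.6 kcal/mol at B3LYP-D3(BJ)/def2-SVP and 8.9 kcal/mol at B3LYP-D3(BJ)/def2-TZVP; that is a shift of -5.7 kcal/mol. Within the class, over 148 counted steps, the same change of level shifts the reaction energy by -5.9 kcal/mol in the median, by -7.3 kcal/mol to -5.0 kcal/mol in eight of ten; this step, one of those counted, lies inside that span. For a further step of this class, its reaction energy at B3LYP-D3(BJ)/def2-SVP less 5.9 kcal/mol stands for the one at B3LYP-D3(BJ)/def2-TZVP, give or take 1.4 kcal/mol (how far the span above reaches from its median); the margin is on the shift between the two levels alone, not on how accurate either level is. For this step the rule yields 14.6 kcal/mol less 5.9 kcal/mol, that is 8.7 kcal/mol; the calculation at B3LYP-D3(BJ)/def2-TZVP has 8.9 kcal/mol, 0.2 kcal/mol away, inside the margin.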